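In `c1ccc(O[C:7]([O:5][CH2:2][CH:1]=[CH2:3])=[CH2:6])cc1` the carbon C7 carries three things: a phenoxy group, the terminal methylene C6 through a double bond, and the oxygen O5. O5 is bound in turn to the methylene C2 of an allyl group, whose inner carbon C1 is joined by a double bond to the terminal methylene C3. The phenyl ring sits one oxygen away from C7 and takes no part in the change of bonds. Counting along the chain C6, C7, O5, C2, C1, C3 gives six atoms with a double bond at either end and a single carbon-oxygen bond in the middle.

The product `c1ccc(O[C:7](=[O:5])[CH2:6][CH2:3][CH:1]=[CH2:2])cc1` tells what has to happen. C6-C3 forms as a new carbon-carbon bond, and O5-C2 breaks. C7-O5 rises to a double bond, which makes the carbonyl group of a phenyl ester, and C2-C1 rises to a double bond, which gives a new terminal alkene. C6-C7 drops to a single bond, and C1-C3 drops to a single bond. One bond forms and one bond breaks, and all of it is written as one step: `c1ccc(O[C:7]([O:5][CH2:2][CH:1]=[CH2:3])=[CH2:6])cc1>>c1ccc(O[C:7](=[O:5])[CH2:6][CH2:3][CH:1]=[CH2:2])cc1`.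

The saddle point was located at B3LYP-D3(BJ)/def2-SVP in the gas phase, as were the minima on both sides; there the reacting atoms form a ring of six atoms in a chair shape. Every other level enters as a single point on these geometries.

Two questions are open. How high is the barrier of this step at the level of the geometries? What does each of the other levels make of the same saddle point?

For the energies one convention applies: barriers are counted from the reactant at its lowest located minimum; unless something else is named they are given in electronic energy, in the gas phase, at B3LYP-D3(BJ)/def2-SVP. Level by level, on the geometries optimised at B3LYP-D3(BJ)/def2-SVP, the saddle point's and those of the minima on both sides, the barrier in electronic energy above the reactant at its lowest located minimum in the gas phase comes to 19.6 kcal/mol at B3LYP-D3(BJ)/def2-SVP, 18.5 kcal/mol at B3LYP-D3(BJ)/def2-TZVP, 24.3 kcal/mol at M06-2X/6-31G(d), 26.0 kcal/mol at ωB97X-D/def2-SVP and 25.1 kcal/mol at ωB97X-D/def2-TZVP.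

The reaction energies have their own list. The level of the geometries yields a -33.2 kcal/mol reaction energy in electronic energy between the separate, relaxed molecules of the two sides at B3LYP-D3(BJ)/def2-SVP in the gas phase. With the other basis set the calculation finds a -32.7 kcal/mol reaction energy in electronic energy between the separate, relaxed molecules of the two sides at B3LYP-D3(BJ)/def2-TZVP//B3LYP-D3(BJ)/def2-SVP in the gas phase. Next stands a -33.1 kcal/mol reaction energy in electronic energy between the separate, relaxed molecules of the two sides at M06-2X/6-31G(d)//B3LYP-D3(BJ)/def2-SVP in the gas phase. The two remaining levels give a -34.9 kcal/mol reaction energy in electronic energy between the separate, relaxed molecules of the two sides at ωB97X-D/def2-SVP//B3LYP-D3(BJ)/def2-SVP in the gas phase and a -34.3 kcal/mol reaction energy in electronic energy between the separate, relaxed molecules of the two sides at ωB97X-D/def2-TZVP//B3LYP-D3(BJ)/def2-SVP in the gas phase.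

There remain the shifts of the barrier against the level of the geometries, in the same order. Going from B3LYP-D3(BJ)/def2-SVP to B3LYP-D3(BJ)/def2-TZVP//B3LYP-D3(BJ)/def2-SVP, in electronic energy in the gas phase, lowers the barrier, counted from the reactant at its lowest located minimum, by 1.1 kcal/mol. Going from B3LYP-D3(BJ)/def2-SVP to M06-2X/6-31G(d)//B3LYP-D3(BJ)/def2-SVP, in electronic energy in the gas phase, raises the barrier, counted from the reactant at its lowest located minimum, by 4.7 kcal/mol. Going from B3LYP-D3(BJ)/def2-SVP to ωB97X-D/def2-SVP//B3LYP-D3(BJ)/def2-SVP, in electronic energy in the gas phase, raises the barrier, counted from the reactant at its lowest located minimum, by 6.4 kcal/mol. Going from B3LYP-D3(BJ)/def2-SVP to ωB97X-D/def2-TZVP//B3LYP-D3(BJ)/def2-SVP, in electronic energy in the gas phase, raises the barrier, counted from the reactant at its lowest located minimum, by 5.5 kcal/mol.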